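`O=C(C(F)(F)F)[CH2:2][c:3]1[n:8][o:1][c:4](=O)[o:6]1`

C2-N8 forms, and C2-C3, N8-O1 and C4-O6 break. C3-O6 rises to a double bond. O1-C4 rises to a double bond as well. Those are the changes to track in `O=C(C(F)(F)F)[CH2:2][c:3]1[n:8][o:1][c:4](=O)[o:6]1>>O=C(C(F)(F)F)[CH2:2][N:8]=[C:3]=[O:6].O=[C:4]=[O:1]`.

The starting material is `O=C(C(F)(F)F)[CH2:2][c:3]1[n:8][o:1][c:4](=O)[o:6]1`, a small heterocycle with a side chain. Its ring is five-membered, made up of two carbons, two oxygens and one nitrogen. Going round it, C3 is bonded to N8, N8 to O1, O1 to C4, C4 to O6, and O6 back to C3. C4 also carries a carbonyl oxygen outside the ring, so C4 is a carbonyl carbon with a ring oxygen on each side. C3 has the ring nitrogen and a ring oxygen as neighbours, and the side chain is attached to it through C2. C2 is a methylene carbon. On its other side stands a ketone carbonyl, and the ketone carbon bears a trifluoromethyl group. No bond of the ketone or of the trifluoromethyl group changes in this reaction.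

Two molecules come out of the one. The organic product is `[O:6]=[C:3]=[N:8][CH2:2]C(=O)C(F)(F)F`, an isocyanate. C2 now sits on N8, N8 is doubly bonded to C3, and C3 is doubly bonded to O6. The methylene, the ketone and the trifluoromethyl group stay joined as one unit, so the whole side chain has moved from carbon to nitrogen, from C3 to N8. The second product is `O=[C:4]=[O:1]`, carbon dioxide, built from C4, O1 and the carbonyl oxygen that C4 carried outside the ring. The ring itself is gone: N8, C3 and O6 remain in the isocyanate, and C4 and O1 leave as carbon dioxide.

This reaction's class has a card, which rests on 32 reactions of our own computing; each is, as drawn, a loss of carbon dioxide from a dioxazolone to an isocyanate (the Lossen type), and has a path that joins its two ends; all of them start from a 1,4,2-dioxazol-5-one whose group at position 3 is bound through a saturated carbon or is a 2-bromophenyl, 2-furyl, oxazol-2-yl or pyridin-3-yl group, and have 7 to 13 non-hydrogen atoms in all; this reaction, of which the same holds, is not among them. A barrier counts from the minimum at the reactant end of the path; all energies are electronic, at ωB97M-V/def2-TZVP//B3LYP-D3(BJ)/def2-SVP in the gas phase. The card's median barrier, 42.3 kcal/mol, serves as the estimate for this reaction; eight of ten of the card's barriers lie between 41.5 kcal/mol and 43.8 kcal/mol. With each member left out in turn, the median of the others misses its barrier by 1.2 kcal/mol on the mean and comes within two kcal/mol for 88% of them. This reaction's calculated barrier is 41.5 kcal/mol. That lies at the lower edge of the span of the card's middle eight tenths. The estimate missed by 0.8 kcal/mol, too high; that is about as large as the card's mean error of 1.2 kcal/mol. At the saddle point, C2-N8 measures 2.16 Å to 2.29 Å in eight of ten of the card's reactions; the estimate, their median, is 2.21 Å, the calculated length 2.21 Å, 0.00 Å apart; C2-C3 measures 1.53 Å to 1.62 Å in eight of ten of the card's reactions; the estimate, their median, is 1.57 Å, the calculated length 1.57 Å, 0.00 Å apart; N8-O1 measures 1.92 Å to 1.96 Å in eight of ten of the card's reactions; the estimate, their median, is 1.93 Å, the calculated length 1.89 Å, 0.04 Å apart; C4-O6 measures 2.15 Å to 2.25 Å in eight of ten of the card's reactions; the estimate, their median, is 2.19 Å, the calculated length 2.31 Å, 0.12 Å apart. As judged by how far its bonds have changed, the saddle point is central.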